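I start with what is drawn. The first molecule is `Br[c:2]1[cH:5][cH:9]o[cH:4]1`, a five-membered ring with one oxygen. The bromine sits on C2. C4 and C9 are the two ring carbons bonded to the oxygen. C4 stands next to the carbon that bears bromine, and C9 stands next to C5, which bears only hydrogen. The second molecule is `C/[CH:8]=[CH:6]/[N+](=O)[O-]`. Its double bond is C6-C8. The nitro group sits on C6 and the methyl group on C8.

Now the product, `C[C@H:8]1[C@H:4]2O[C@H:9]([CH:5]=[C:2]2Br)[C@@H:6]1[N+](=O)[O-]`. I read off the changes. C9-C6 forms. C4-C8 forms. So the nitro-bearing carbon ends up joined to C9, and the methyl-bearing carbon to C4, beside the bromine. C9-C5 drops to a single bond. C2-C4 drops to a single bond. C5-C2 rises to a double bond. C6-C8 drops to a single bond. The oxygen now bridges C4 and C9.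

At the saddle point the reacting atoms form a ring of six atoms, and the approach is endo. The geometries were optimised at B3LYP-D3(BJ)/def2-SVP.

How high is the barrier? I fix the convention before any energy: barriers are counted from the separated molecules; unless something else is named they are given in electronic energy, in the gas phase, at B3LYP-D3(BJ)/def2-SVP. For the climb at the geometry's own level I get a barrier in electronic energy above the separated molecules at B3LYP-D3(BJ)/def2-SVP in the gas phase that comes to 12.9 kcal/mol. For the other side of the step I note a reaction energy of -12.6 kcal/mol in electronic energy between the separate, relaxed molecules of the two sides at B3LYP-D3(BJ)/def2-SVP in the gas phase.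

How far does the number differ at the other levels? I keep the basis set and take away the correction term. The single points give a barrier in electronic energy above the separated molecules at B3LYP/def2-SVP//B3LYP-D3(BJ)/def2-SVP in the gas phase that comes to 22.9 kcal/mol. As for the shift, set against B3LYP-D3(BJ)/def2-SVP, B3LYP/def2-SVP//B3LYP-D3(BJ)/def2-SVP raises the barrier, counted from the separated molecules, by 10.0 kcal/mol, both in electronic energy in the gas phase.

Next I keep the corrected method and change the basis set. That yields a barrier in electronic energy above the separated molecules at B3LYP-D3(BJ)/6-31G(d)//B3LYP-D3(BJ)/def2-SVP in the gas phase that comes to 12.2 kcal/mol. Here, set against B3LYP-D3(BJ)/def2-SVP, B3LYP-D3(BJ)/6-31G(d)//B3LYP-D3(BJ)/def2-SVP moves the barrier, counted from the separated molecules, by 0.6 kcal/mol, which counts as about the same, both in electronic energy in the gas phase.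

Then the next method by name. The result is a barrier in electronic energy above the separated molecules at M06-2X/6-31G(d)//B3LYP-D3(BJ)/def2-SVP in the gas phase that comes to 13.1 kcal/mol. Against my starting value, set against B3LYP-D3(BJ)/def2-SVP, M06-2X/6-31G(d)//B3LYP-D3(BJ)/def2-SVP moves the barrier, counted from the separated molecules, by 0.2 kcal/mol, which counts as about the same, both in electronic energy in the gas phase. With its other basis set, set against B3LYP-D3(BJ)/def2-SVP, M06-2X/def2-TZVP//B3LYP-D3(BJ)/def2-SVP raises the barrier, counted from the separated molecules, by 3.9 kcal/mol, both in electronic energy in the gas phase.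

One level is left, and set against B3LYP-D3(BJ)/def2-SVP, ωB97X-D/def2-SVP//B3LYP-D3(BJ)/def2-SVP raises the barrier, counted from the separated molecules, by 2.6 kcal/mol, both in electronic energy in the gas phase.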